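Start with what is drawn. The diene `[CH2:5]=[CH:2]/[CH:1]=[CH:9]/Cl` carries a chlorine on C9, while its other terminus, C5, is a plain methylene end. The partner `O=C1[CH:6]=[CH:3]C(=O)C(Cl)=C1` is a six-membered ring with two carbonyl groups and two ring double bonds. One of these bears a chlorine and stays as it is. The other, C3-C6, bears only hydrogens, and each of its carbons sits next to a carbonyl group. C5-C3 forms and C9-C6 forms, so a new six-membered ring is fused onto the old one in `O=C1C=C(Cl)C(=O)[C@@H:3]2[CH2:5][CH:2]=[CH:1][C@H:9](Cl)[C@H:6]12`, with the chlorine on the carbon beside the ring fusion. C2-C1 rises to a double bond. C5-C2 drops to a single bond, and so do C1-C9 and C3-C6. The path studied is the endo one.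

The forecaster reasoned that two carbonyl groups on the reacting double bond should make the ring partner strongly electron-poor, and that the remote chlorine would pull further. It thought that the chlorine on the diene would help only weakly. The forecaster assumed some cost for bringing the diene into its reactive shape. For the reaction energy the forecaster argued that trading two pi bonds for two sigma bonds should release a good deal of energy, and it expected the lost conjugation of the ring partner to trim the gain.

A word on conventions: energies are given in electronic energy at ωB97M-V/def2-TZVP//B3LYP-D3(BJ)/def2-SVP in the gas phase, unless something else is named, and a barrier is counted from the separated molecules. For the climb to the saddle point, the calculation arrives at a 13.7 kcal/mol barrier in electronic energy above the separated molecules at ωB97M-V/def2-TZVP//B3LYP-D3(BJ)/def2-SVP in the gas phase. The blind forecast of 14.0 kcal/mol for the barrier in electronic energy above the separated molecules at ωB97M-V/def2-TZVP//B3LYP-D3(BJ)/def2-SVP in the gas phase lies 0.3 kcal/mol over the calculated value and counts as a hit. On the product side stands a -44.1 kcal/mol reaction energy in electronic energy between the separate, relaxed molecules of the two sides at ωB97M-V/def2-TZVP//B3LYP-D3(BJ)/def2-SVP in the gas phase. As to that quantity, the blind forecast of -32.0 kcal/mol for the reaction energy in electronic energy between the separate, relaxed molecules of the two sides at ωB97M-V/def2-TZVP//B3LYP-D3(BJ)/def2-SVP in the gas phase lies 12.1 kcal/mol over the calculated value.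

The same saddle point can be quoted otherwise: keeping the structures of the saddle point and of the minima on both sides as B3LYP-D3(BJ)/def2-SVP gave them, the barrier in electronic energy above the separated molecules in the gas phase is 6.5 kcal/mol at B3LYP-D3(BJ)/def2-SVP, 6.9 kcal/mol at B3LYP-D3(BJ)/6-31G(d), 7.7 kcal/mol at PBE0-D3(BJ)/def2-TZVP and 13.7 kcal/mol at ωB97M-V/def2-TZVP. Against the geometry's own level, going from B3LYP-D3(BJ)/def2-SVP to B3LYP-D3(BJ)/6-31G(d)//B3LYP-D3(BJ)/def2-SVP, in electronic energy in the gas phase, moves the barrier, counted from the separated molecules, by 0.3 kcal/mol, which counts as about the same. Likewise, going from B3LYP-D3(BJ)/def2-SVP to PBE0-D3(BJ)/def2-TZVP//B3LYP-D3(BJ)/def2-SVP, in electronic energy in the gas phase, raises the barrier, counted from the separated molecules, by 1.2 kcal/mol. Now the surroundings: going from the gas phase to the SMD (solvation model based on density) continuum model of toluene at B3LYP-D3(BJ)/def2-SVP, in electronic energy, moves the barrier, counted from the separated molecules, by 0.1 kcal/mol, which counts as about the same. With the polar medium, going from the gas phase to the SMD (solvation model based on density) continuum model of acetonitrile at B3LYP-D3(BJ)/def2-SVP, in electronic energy, lowers the barrier, counted from the separated molecules, by 1.6 kcal/mol. In the other model of it, going from the gas phase to a conductor-like polarizable continuum model of acetonitrile at B3LYP-D3(BJ)/def2-SVP, in electronic energy, lowers the barrier, counted from the separated molecules, by 2.1 kcal/mol.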